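`C=[C:2](C)[CH2:1][C:9](N)=[O:5]`

Start with the ring of four atoms in which the bonds change at the saddle point, C2, C1, C9 and O5, and look at the step as drawn: `C=[C:2](C)[CH2:1][C:9](N)=[O:5]>>C=[C:2](C)[O:5][C:9](N)=[CH2:1]`. The steps of one class all share one pattern of changing bonds between the same elements; in this step a carbon-oxygen bond forms, a carbon-carbon bond breaks, a carbon-carbon single bond becomes a double bond and a carbon-oxygen double bond becomes a single bond; the members are steps that start from one molecule, taken from two public data sets and computed anew. For the class it counts which bonds change and which of them share an atom, nothing else in the molecule; no member has more than 10 non-hydrogen atoms.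

What molecule do you start from? It is a primary amide, `C=[C:2](C)[CH2:1][C:9](N)=[O:5]`. Its carbonyl carbon C9 carries the amino group and a double bond to O5, and a methylene carbon, C1, joins C9 to C2. And what sits on C2? You find a methyl group and a methylene end, and the double bond to that end makes C2 an alkene carbon. Now read the two ends of the four-atom chain. O5 and C2 have no bond between them in the reactant, and they are the pair that must be joined. So C2-O5 forms, and C1-C2 breaks. What happens to the two bonds at C9? C1-C9 rises to a double bond, and C9-O5 drops to a single bond. What is new in the product, `C=[C:2](C)[O:5][C:9](=[CH2:1])N`? O5 is now an ether oxygen linking the two alkene carbons C2 and C9, and C1 is a methylene end on C9, which also bears the amino group.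

The two barriers are taken from the minimum at the reactant end of the path; one level serves throughout, B3LYP-D3(BJ)/def2-SVP, for geometries and harmonic frequencies too; free energies are for an ideal gas at 1 atm, 298.15 K; in this class one molecule passes through the saddle point. Three terms lead from the electronic barrier to the free energy of activation: zero-point energy, thermal enthalpy, and minus the temperature times the entropy, each as a change. -2.2 kcal/mol: that is the correction of this step, whose barrier is 85.5 kcal/mol in electronic energy and 83.3 kcal/mol in free energy. -1.8 kcal/mol is the median correction over 244 of the class's steps, and -3.2 kcal/mol to -0.4 kcal/mol holds four in five of them; the step told here lies inside that range. To estimate a further step of this class, take 1.8 kcal/mol off its electronic barrier and expect to be within 1.4 kcal/mol, as for at least four in five counted steps. Here: 85.5 kcal/mol less 1.8 kcal/mol leaves 83.7 kcal/mol, against 83.3 kcal/mol computed: 0.4 kcal/mol apart, inside the margin.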